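Which bonds have to be made and which broken in `C1COC([C:7]#[N+:2][S-:1])O1.FC(F)(F)[C:8]#[CH:9]>>FC(F)(F)[c:8]1[s:1][n:2][c:7](C2OCCO2)[cH:9]1`? Two bonds must form, C7-C9 and S1-C8. No bond breaks as drawn. Two bonds change their order instead: C7-N2 and C9-C8 are each drawn triple in the reactants, and each is a ring bond in the product.

Now read the partners. In `[S-:1][N+:2]#[C:7]C1OCCO1` you have a chain of three atoms: S1, N2 and C7. S1 is drawn with a negative formal charge and N2 with a positive one. C7 stands at the other end of that chain and carries a dioxolane ring through a single bond. That ring has five members, two of them oxygen, and none of its bonds changes in this reaction. In `[CH:9]#[C:8]C(F)(F)F` you have the other partner, a terminal alkyne. C9 carries the hydrogen and C8 carries the trifluoromethyl group.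

So how do the ends meet? The ends of the chain are S1 and C7, and the ends of the triple bond are C8 and C9. Each end of the chain takes one alkyne carbon, and two orientations can be drawn. Which one is this? S1 goes to C8, the carbon with the trifluoromethyl group, and C7 goes to C9, the carbon with the hydrogen.

Now count the ring. The product `FC(F)(F)[c:8]1[cH:9][c:7](C2OCCO2)[n:2][s:1]1` holds a five-membered ring with one sulfur, one nitrogen and three carbons. Walk round it and you meet S1, N2, C7, C9 and C8, and then S1 again. S1 and N2 are bonded on both sides of the arrow. The trifluoromethyl group stands on C8, next to S1, and the dioxolane ring stands on C7, next to N2. C9 keeps its hydrogen and lies between C7 and C8.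

How high is the saddle point on the way from these partners to that ring?

Energies are electronic, at B3LYP-D3(BJ)/def2-SVP; the barrier is counted from the complex of the two partners; each number in a solvent rests on single points at the gas-phase geometries and is set against the gas phase; 0.5 kcal/mol or less counts as about the same. The calculation gives this step a barrier of 8.2 kcal/mol in the gas phase. The conductor-like model raises the barrier by 0.9 kcal/mol in acetonitrile and raises it by 0.5 kcal/mol in toluene: the second counts as about the same as in the gas phase. SMD raises the barrier by 1.2 kcal/mol in acetonitrile and raises it by 0.8 kcal/mol in toluene. The conductor-like model and SMD lie within 0.5 kcal/mol of each other in the barrier, for each solvent. By charge is meant the IAO charge. The labelled atoms are S1, N2 and C7 of the chain and C8 and C9 of the alkyne, and at them C7-C9 and S1-C8 form, and C7-N2 and C9-C8 change from the triple bonds drawn in the reactants to ring bonds. At the transition state the labelled atoms bear about as much charge, signs aside, as at the reactant end of the path. Take 100 steps computed alike whose labelled atoms bear about as much charge, signs aside, at the transition state: acetonitrile in the conductor-like model lowers the barrier in 51 of them, leaves it about the same in 33 and raises it in 16; this step is among the 16 with the higher barrier; in SMD acetonitrile raises this step's barrier.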